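Begin with the drawing of case A: `C(C)(C)(C)OC(N[C@@H]1[CH2:6][N:2]([CH2:5]C1)[C:3](=[O:1])[CH2:4]Sc1cnc(Nc2ccc(C#N)cc2)nc1Oc1c(cc(C#N)cc1C)C)=O` Start at the benzene ring with its cyano group and two methyl groups, and cross the ether oxygen to the pyrimidine ring, which also carries a cyanophenylamino arm. Leave that ring through sulfur and you reach C4, a methylene, then C3, the carbonyl carbon holding O1 and bonded to N2. N2 sits in a five-membered ring between C5 and C6, and the ring carbon beside C6 bears a tert-butyl carbamate.

Now take case B: `c1(c2c(nc(N3C[CH2:9][N:11]([C:10](=[O:8])C)[C@H:7]4CCCC[C@H]43)n1)cc(c(c2)OC)OC)N` Start at the quinazoline with its two methoxy groups and its amino group, and step onto the ring nitrogen of a piperazine fused to a cyclohexane ring. A methylene and then C9 bring you to N11, which also holds C7 and the acetyl carbon C10, with O8 and a methyl group on C10.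

Where do the numbers come from? The geometries and energies were taken from OrbMol v2, a neural network potential. What is alike at the moving part? In each the step is a turn about the bond from carbon to nitrogen of a tertiary amide. In both, the nitrogen belongs to a ring and the carbonyl carbon carries one further carbon. What differs there? Case A has a five-membered ring with a methylene on each flank of the nitrogen, and a methylene on its carbonyl carbon. Case B has a six-membered ring with methylene C9 on one flank, ring-fusion carbon C7 on the other, and a methyl on its carbonyl carbon.

Follow case A first. C5 and C6 of case A trade places: C5 is on the side of O1 in the form it leaves, C6 in the form it reaches. C3-N2 of case A moves from 1.36 Å through 1.44 Å at the saddle point to 1.35 Å. C4-C3 of case A turns as well on the way. The zero is the starting form, in gas-phase electronic energy. The rotation costs a barrier of 18.2 kcal/mol for case A. Each barrier comes from one starting conformer only. The end minus the start of case A is 0.4 kcal/mol, too little to call one the lower.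

Now the other amide. In the form it leaves C7 of case B stands on the side of O8, and in the form it reaches C9 does. C10-N11 of case B is 1.37 Å in the form it leaves, 1.44 Å at the saddle and 1.38 Å in the form it reaches. The path demands a climb of 13.0 kcal/mol to the saddle point for case B. The second minimum of case B sits 1.8 kcal/mol above the first. OrbMol v2 imitates ωB97M-V in def2-TZVPD.

How do the two compare? From case B to case A the barrier goes up by 5.2 kcal/mol. Look back at both drawings before you read that gap. These are different molecules, so a gap in barrier need not come from the axis alone. How many routes over the top were followed? A single way over the top was computed in each molecule, and others may exist.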